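Start with what the forecaster could see, and what it could not. It had the structures, the bonds that change, the level, the medium and the question; it had no number from the calculation. So put yourself in that seat and look at the reaction as drawn: `C=[C:8]=[N:3]C(C)C.[CH4:1]>>C=[C:8]([NH:3]C(C)C)[CH3:1]`. To name the players, partner A is `[CH4:1]`, which bears C1 and H1, and partner B is `C=[C:8]=[N:3]C(C)C`, which bears N3 and C8.

What can you read off the drawing? C8 carries two double bonds, one to N3 and one to a methylene end, and N3 carries the isopropyl group. In the product, C8 bears a methyl group that came from partner A, and N3 bears a hydrogen. So C1-H1 breaks, C1-C8 and N3-H1 are new bonds, and N3-C8 drops to a single bond. Two bonds form and one breaks, and C1, H1, N3 and C8 make up a ring of four atoms at the transition state.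

What did the forecaster make of this? The forecaster reasoned that methane would be a very poor nucleophile and a very poor acid at once. It reasoned too that the ring of four atoms would demand a stretched carbon-hydrogen bond. The forecaster inferred its figure for the barrier from those two handicaps. It was expected that C1-C8 would still be long at the transition state, and that H1 would sit roughly midway between C1 and N3. Bond making and bond breaking should both be substantially advanced with neither complete, and the forecaster concluded that the transition state would be central.

Now open the calculation, and take the climb itself. One convention comes ahead of any energy: energies are given in electronic energy at ωB97M-V/def2-TZVP//B3LYP-D3(BJ)/def2-SVP in the gas phase, unless something else is named, and a barrier is counted from the separated molecules. For this step the calculation gives a barrier of 82.2 kcal/mol in electronic energy above the separated molecules at ωB97M-V/def2-TZVP//B3LYP-D3(BJ)/def2-SVP in the gas phase. The blind forecast of 62.0 kcal/mol for the barrier in electronic energy above the separated molecules at ωB97M-V/def2-TZVP//B3LYP-D3(BJ)/def2-SVP in the gas phase was 20.2 kcal/mol too low.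

Next, the geometry, and you can take it bond by bond. For the new carbon-carbon bond, the optimised structures give C1-C8 measuring 1.51 Å at the product end of the path and C1-C8 measuring 1.85 Å at the transition state. The forecast of 2.15 Å for C1-C8 was 0.30 Å too long. What about the hydrogen arriving on nitrogen? Here the computed path has N3-H1 measuring 1.01 Å at the product end of the path and N3-H1 measuring 1.46 Å at the transition state. On this distance, the forecast of 1.35 Å for N3-H1 was 0.11 Å too short. The bond that breaks runs from C1-H1 measuring 1.10 Å at the reactant end of the path to C1-H1 measuring 1.29 Å at the transition state.

How do the two partners relate electronically? Look at the frontier orbitals. Which pair lies closer? The gap from the HOMO of partner B to the LUMO of partner A at B3LYP-D3(BJ)/def2-SVP, 8.0 eV, is smaller than the gap from the HOMO of partner A to the LUMO of partner B at B3LYP-D3(BJ)/def2-SVP, 10.7 eV. To follow the electrons along the path, you need one definition: by bond order is meant the Wiberg bond order in the IAO basis, by charge the IAO charge, at B3LYP-D3(BJ)/def2-SVP. Which way has charge moved by the top of the climb? Partner A has given up 0.31 e of charge at the transition state, and partner B has taken up 0.31 e of charge at the transition state. Now watch two atoms. The migrating hydrogen starts as H1 with a charge of 0.15 e at the reactant end of the path and appears next as H1 with a charge of 0.33 e at the transition state. The nitrogen that receives it starts as N3 with a charge of -0.24 e at the reactant end of the path and appears next as N3 with a charge of -0.43 e at the transition state.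

Finally, what does the transition state look like in terms of bonding? You can read a bond order of 0.55 for C1-C8, a bond order of 0.27 for N3-H1 and a bond order of 0.40 for C1-H1. The fourth bond of the ring shows a bond order of 1.48 for N3-C8. And how far has each changing bond come? C1-C8 has made 53% of its change in bond order, and N3-H1 has made 29% of its change in bond order. For the bond that breaks, C1-H1 has made 59% of its change in bond order. Compare the two bonds to H1: at the transition state, C1-H1 is further along than N3-H1. As for the course of the path, the path runs in one stage. Across the ring, the three forming and breaking bonds have made 47% of their change in bond order on average at the transition state. The blind forecast that the transition state would be central holds: this is a central transition state.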